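Bonds to make and bonds to break, by atom label, come straight off this scheme: `O=c1o[cH:8][cH:6][cH:1][c:2]1Cl.c1csc([C:3]#[CH:7])c1>>O=C1O[C@H:8]2[CH:6]=[CH:1][C@:2]1(Cl)[CH:7]=[C:3]2c1cccs1`. The step drawn here, read from left to right, is a Diels-Alder reaction of a 2-pyrone with an alkyne. Two bonds have to be made, C2-C7 and C8-C3, and no bond has to break. On the left stand two molecules. The pyrone is a six-membered ring of five carbons and one oxygen: from the carbonyl carbon the ring runs through the ring oxygen to C8, C6, C1 and C2, and C2 closes back onto the carbonyl carbon. Chlorine stands on C2, and C8, bonded to the ring oxygen, bears a hydrogen. The partner is a terminal alkyne: C7 bears a hydrogen, and C3 bears a thiophene ring, attached through the ring carbon next to sulfur.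

On the right stands one molecule, a bridged lactone. C2 and C8 are its bridgeheads, and three two-atom bridges link them: C1 with C6, C7 with C3, and the carbonyl carbon with the ring oxygen. The new bond C2-C7 joins the chlorine-bearing carbon to the hydrogen-bearing end of the alkyne, and the new bond C8-C3 joins the oxygen-bearing carbon to the thiophene-bearing end. C2, C1, C6, C8, C3 and C7 make up a six-membered carbon ring. C2-C1 and C6-C8 each drop to a single bond, and C1-C6 rises to a double bond. C7-C3, a triple bond on the left, is a double bond on the right.

All energies are electronic energies in the gas phase; each reaction energy is taken between the separate, relaxed molecules of the two sides; the geometries come from B3LYP-D3(BJ)/def2-SVP and stay the same at both levels. The reaction energy of this step is -27.0 kcal/mol at B3LYP/def2-SVP, -36.4 kcal/mol at B3LYP-D3(BJ)/def2-SVP; that is a shift of -9.4 kcal/mol. Among the 389 steps counted for this class, the median shift is -9.0 kcal/mol and eight of ten fall between -10.6 kcal/mol and -7.8 kcal/mol; among those counted, this step lies inside that span. For a further step of this class, take 9.0 kcal/mol off the value at B3LYP/def2-SVP, and the result estimates its reaction energy at B3LYP-D3(BJ)/def2-SVP, allowing 1.6 kcal/mol, as far as that span reaches from the median; what the margin covers is the shift's spread among the counted steps, not the error of either level. On this step: -27.0 kcal/mol less 9.0 kcal/mol gives -36.0 kcal/mol, where B3LYP-D3(BJ)/def2-SVP gives -36.4 kcal/mol, 0.4 kcal/mol away, inside the margin.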